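What barrier does the step `C/[N+:2]([CH2-:4])=[CH:7]/[C:1](C)=O.O=C[CH:6]=[CH2:8]>>C[N:2]1[CH2:4][C@@H:6](C=O)[CH2:8][C@H:7]1[C:1](C)=O` have in two kinds of calculation, where does it stand among the steps of its class, and what allowance does a next step of that class need?

One reactant, `C/[N+:2]([CH2-:4])=[CH:7]/[C:1](C)=O`, has a nitrogen, N2, that carries a methyl group and a formal positive charge. N2 is bonded to both carbons of this molecule that react: C4, a methylene end with a formal negative charge, and C7, a methine carbon joined to N2 by a double bond. C7 bears the acetyl group, whose carbonyl carbon is C1. The other reactant, `O=C[CH:6]=[CH2:8]`, is acrolein. Its carbon-carbon double bond joins C6, which bears the formyl group, to C8, a terminal methylene carbon.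

The step drawn here, read from left to right, is a 1,3-dipolar cycloaddition of an azomethine ylide to an alkene.

Each end of the ylide bonds to one end of the alkene. The new bond C7-C8 forms between the carbon that bears the acetyl group and the terminal carbon of the alkene. The new bond C4-C6 forms between the methylene end and the carbon that bears the formyl group. C8-C6 drops to a single bond. The carbon-nitrogen double bond of the ylide is drawn as a single bond in the product, and N2 and C4 carry no formal charge there. Both carbonyl groups are drawn unchanged on the two sides of the arrow.

The product, `C[C:1](=O)[C@@H:7]1[CH2:8][C@H:6](C=O)[CH2:4][N:2]1C`, is a pyrrolidine, with a new five-membered ring of N2, C4, C6, C8 and C7. N2 is now a neutral tertiary amine nitrogen with its methyl group, C6 bears the formyl group and one hydrogen, and C7 bears the acetyl group and one hydrogen. C6 and C7 are drawn as stereocentres.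

Gas phase, electronic energies, barriers from the complex of the two partners; the geometries come from B3LYP-D3(BJ)/def2-SVP. The path computed for this step runs through the exo saddle point. At M06-2X/def2-TZVP the saddle point lies 0.9 kcal/mol below the separated molecules and above the complex to which they first bind, 7.1 kcal/mol below them: the barriers here count from that complex. 6.2 kcal/mol at M06-2X/def2-TZVP, 6.0 kcal/mol at ωB97M-V/def2-TZVP: this step's barrier moves by -0.2 kcal/mol between the two. Eight of ten of the 308 steps of its class computed alike show a move between -0.6 kcal/mol and +0.2 kcal/mol, with a median of -0.3 kcal/mol: this step lies inside that span. A small median move, -0.3 kcal/mol: what counts on a next step of this class computed alike is the allowance, 0.5 kcal/mol around the barrier at M06-2X/def2-TZVP with the median added: it held in eight of ten or more of these steps. On this step itself 6.2 kcal/mol with the median added gives 5.9 kcal/mol, 0.1 kcal/mol from the 6.0 kcal/mol at ωB97M-V/def2-TZVP: within that allowance; without the median added the miss is 0.2 kcal/mol; this step is one of the 308 steps counted.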